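The alkene `[CH2:4]=[C:7](C)C` bears two methyl groups on C7 and two hydrogens on C4. The alkene `[CH2:4]=[C:7](C)[N+](=O)[O-]` differs from it in one place: a nitro group stands on C7 in place of one methyl group. Both alkenes meet the same peroxyacid, `N#Cc1cccc(C(=O)OO)c1`, whose ring carries a cyano group. The step as drawn for the methyl member is `C[C:7](C)=[CH2:4].N#Cc1cccc([C:2](=[O:1])[O:6][OH:8])c1>>C[C:7]1(C)[CH2:4][O:8]1.N#Cc1cccc([C:2]([OH:1])=[O:6])c1`, and its products are the epoxide `C[C:7]1(C)[CH2:4][O:8]1` and the acid `N#Cc1cccc([C:2](=[O:6])[OH:1])c1`. C4-O8 and C7-O8 form, O8-O6 and O8-H8 break, and H8-O1 forms. C7, the atom that carries the varied group, is thus one of the two alkene carbons that receive O8.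

The forecaster reasoned that the peroxyacid oxygen would accept electron density from the alkene pi bond. It reasoned that the barrier should depend on the nucleophilicity of the double bond. The forecaster argued that the two methyl groups on C7 would make the pi bond electron-rich. The forecaster reasoned that a nitro group on C7 would strip density from that pi bond. It expected such an alkene to resist electrophilic oxygen transfer strongly. The forecaster expected the methyl member to have the lower barrier, and it guessed the size of the gap between the two barriers.

Unless something else is named, an energy here is an electronic energy at ωB97M-V/def2-TZVP on geometries from B3LYP-D3(BJ)/def2-SVP in the gas phase and a barrier is counted from the separated molecules. The blind forecast that the methyl member would have the lower barrier holds: the barrier in electronic energy above the separated molecules at ωB97M-V/def2-TZVP//B3LYP-D3(BJ)/def2-SVP in the gas phase for the methyl member, 18.4 kcal/mol, is lower than that for the nitro member, 26.5 kcal/mol. On the size of the gap, the blind forecast of 9.0 kcal/mol for the gap by which the methyl member would lie below the other, both barriers taken in electronic energy above the separated molecules at ωB97M-V/def2-TZVP//B3LYP-D3(BJ)/def2-SVP in the gas phase, came out 0.9 kcal/mol too large, which counts as a hit. With the nitro group on C7, the barrier in electronic energy above the separated molecules at ωB97M-V/def2-TZVP//B3LYP-D3(BJ)/def2-SVP in the gas phase of the nitro member lies 8.1 kcal/mol above that of the methyl member.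

C7 carries the varied group, and the bond to ask about next is C7-O8: C7-O8 at the transition state of the methyl member, 2.17 Å, is longer than that bond at the transition state of the nitro member, 2.13 Å. At the methylene end the partner bond is C4-O8: C4-O8 at the transition state of the nitro member, 1.92 Å, is shorter than that bond at the transition state of the methyl member, 2.08 Å. The two members are about the same in the O8-H8 distance and the O8-O6 distance, all at the transition state.

How far have the bonds come at this point? The bond orders are of Wiberg's kind, in the IAO basis, at B3LYP-D3(BJ)/def2-SVP. The transition state is early in both members, and the mean share of their change in bond order that the several forming and breaking bonds have made at the transition state of the nitro member, 31%, is larger than that at the transition state of the methyl member, 24%. On the evenness of the change, the synchronicity at the transition state of the methyl member, 0.70, is smaller than that at the transition state of the nitro member, 0.78. Bond by bond, at the transition state of the methyl member, H8-O1 is less advanced than C4-O8, and O8-O6 is further along than O8-H8 at the transition state of the methyl member. In the other member's saddle point the calculation places O8-O6 beside its neighbours: at the transition state of the nitro member, O8-O6 and C4-O8 are about equally far along, and at the transition state of the nitro member, H8-O1 is less advanced than O8-O6. At the product end of the step, the reaction energy in electronic energy between the separate, relaxed molecules of the two sides at ωB97M-V/def2-TZVP//B3LYP-D3(BJ)/def2-SVP in the gas phase for the nitro member, -51.0 kcal/mol, is higher than that for the methyl member, -52.6 kcal/mol.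

There remains the bond that receives the hydrogen on O1. H8-O1 at the transition state of the methyl member, 1.67 Å, is longer than that bond at the transition state of the nitro member, 1.56 Å. Does this distance go along with the barrier in this pair?

In this pair the lower barrier in electronic energy above the separated molecules at ωB97M-V/def2-TZVP//B3LYP-D3(BJ)/def2-SVP in the gas phase goes with the longer H8-O1 distance at the transition state.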